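This case begins at the reactant end of the path, with the drawn structures in view: `CC1(C(F)(F)F)C[C:5](=[O+:6][O-:8])C1>>CC1(C(F)(F)F)C[C:5]2(C1)[O:6][O:8]2`. The step drawn here, read from left to right, is a closure of a carbonyl oxide to a dioxirane.

At this end, C5 belongs to a four-membered carbon ring, and the ring carbon across from C5 bears a methyl group and a trifluoromethyl group. C5 is doubly bonded to O6, which carries a formal positive charge; O6 is singly bonded to O8, which carries a formal negative charge. At the other end, C5, O6 and O8 make up a three-membered ring, and C5 is the spiro atom shared by that ring and the four-membered carbon ring. Both formal charges are gone from the drawing. Read from the two drawings, C5-O8 is the new bond and C5-O6 drops to a single bond. The methyl group, the trifluoromethyl group and the four-membered ring appear unchanged in both drawings, and the discussion here concerns the three atoms C5, O6 and O8. What the drawings leave open is where along the path the transition state stands, how high it stands, and how far the new bond has come at each point.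

Two conventions apply from here on. Unless something else is named, barriers are counted from the minimum at the reactant end of the path and given in electronic energy, in the gas phase, at B3LYP-D3(BJ)/def2-SVP. Bond orders are Wiberg bond orders in the IAO basis.

The atoms to watch are C5 and O8, the pair that ends up bonded. 4% of the way along the stretch of the path in which the bonds change, the electronic energy at B3LYP-D3(BJ)/def2-SVP in the gas phase lies 19.8 kcal/mol above the minimum at the reactant end of the path; C5-O8 measures 1.98 Å (bond order 0.36).

Where does the transition state lie? The transition state lies at 6% of the stretch of the path in which the bonds change. How high does it stand? The climb comes out as a barrier of 19.8 kcal/mol at B3LYP-D3(BJ)/def2-SVP in the gas phase, in electronic energy, above the minimum at the reactant end of the path, and beside it stands a barrier of 17.0 kcal/mol at ωB97M-V/def2-TZVP//B3LYP-D3(BJ)/def2-SVP in the gas phase, in electronic energy, above the minimum at the reactant end of the path. How far has the bond change come at the transition state? Judged by how far the bond change has come at the transition state, 11% (under 40% early, over 60% late), the transition state is early; the per cent of the stretch says where it lies on the way, which is another measure. The path runs in one stage.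

How far along the stretch does C5-O8 make its change? C5-O8 has made half of its change by 40% of the stretch of the path in which the bonds change.

Again the pair to read is C5 and O8. 48% of the way along the stretch of the path in which the bonds change, the electronic energy at B3LYP-D3(BJ)/def2-SVP in the gas phase lies 11.9 kcal/mol above the minimum at the reactant end of the path; C5-O8 measures 1.74 Å (bond order 0.68). From the point at 48% of that stretch the energy has 34.4 kcal/mol yet to fall to the minimum at the product end of the path. The calculation gives a reaction energy of -22.5 kcal/mol at B3LYP-D3(BJ)/def2-SVP in the gas phase, in electronic energy, between the minima at the two ends of the path.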